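In `C/[N:5]=[CH:6]/[NH:7][C:1]#N>>[H]/[N:7]=[CH:6]/[N:5](C)[C:1]#N`, N5-C1 has to form and N7-C1 has to break: what kind of step is that, and how high is its barrier?

The steps classed with this one are steps that start from one molecule, taken from two public data sets and computed anew; they share one pattern of bonds with it: a carbon-nitrogen bond forms, a carbon-nitrogen bond breaks, a carbon-nitrogen single bond becomes a double bond and a carbon-nitrogen double bond becomes a single bond. Membership goes by the changing bonds and by which of them share an atom, not by what else the molecule bears; the largest member has 9 non-hydrogen atoms.

Let us take the reactant along its chain. It is an open-chain molecule with no ring as drawn. A methyl group sits on N5, and N5 is joined by a double bond to C6. C6 carries one hydrogen and a single bond to N7. N7 carries one hydrogen as well, and its other single bond goes to C1, the carbon of a cyano group, whose triple bond runs to a terminal nitrogen. N5 and N7 are thus two nitrogens on the one carbon C6, and the cyano group changes its nitrogen, from N7 to N5. In the same step N7-C6 rises to a double bond and C6-N5 drops to a single bond. At the saddle point the reacting atoms N5, C6, N7 and C1 form a ring of four atoms. In the product N5 bears the methyl group, C6 and the cyano group, and N7 bears its hydrogen and C6.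

Electronic energies in the gas phase, barriers from the minimum at the reactant end of the path; both levels on geometries from B3LYP-D3(BJ)/def2-SVP. This step's barrier is 45.0 kcal/mol at B3LYP-D3(BJ)/def2-SVP and 45.2 kcal/mol at ωB97M-V/def2-TZVP: it moves by +0.2 kcal/mol. Of its class 83 steps are computed alike: for them that move has a median of -0.6 kcal/mol, and eight of ten lie between -2.2 kcal/mol and +4.5 kcal/mol: this step lies inside that span. Here the allowance outweighs the class's median move, -0.6 kcal/mol; the barrier at ωB97M-V/def2-TZVP of a next step computed alike is estimated by its barrier at B3LYP-D3(BJ)/def2-SVP with the class's median added, give or take 5.1 kcal/mol: eight of ten or more of the counted steps lay inside. Left as it stands, this step's 45.0 kcal/mol at B3LYP-D3(BJ)/def2-SVP lies 0.2 kcal/mol from its barrier at ωB97M-V/def2-TZVP; adding the median gives 44.4 kcal/mol and leaves 0.8 kcal/mol: within the allowance; here the barrier at B3LYP-D3(BJ)/def2-SVP taken as it is lies nearer than the sum. This step is itself among the 83 steps counted.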